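What happens to the atoms of this molecule in this step, and how high is its barrier? Start with the groups on the reacting atoms, as drawn: `C/[C:9](=[N:8]\O)[C:7](=[O:2])[N:5](C)C>>C[C:9]([N:8](O)[N:5](C)C)=[C:7]=[O:2]`. In this step a nitrogen-nitrogen bond forms, a carbon-nitrogen bond breaks, a carbon-carbon single bond becomes a double bond and a carbon-nitrogen double bond becomes a single bond; the steps of its class, steps that start from one molecule, taken from a public data set and computed anew, all share this pattern of bonds between the same elements. The class takes in which changing bonds share an atom and leaves out all else in a structure; in size the members go up to 9 non-hydrogen atoms.

The reactant is one open-chain molecule with two neighbouring functional groups. C9 is the carbon of an oxime: it bears a methyl group and is doubly bonded to N8, and N8 bears a hydroxyl group. C7, joined to C9 by a single bond, is the carbonyl carbon of an amide and is doubly bonded to O2. N5 is the amide nitrogen, and it bears two methyl groups. The chain N5, C7, C9, N8 links the two nitrogen atoms through two carbon atoms. N5-N8 forms, joining the amide nitrogen to the oxime nitrogen. N5-C7 breaks, and the amide linkage is lost. C7-C9 rises to a double bond, and C9-N8 drops to a single bond. At the saddle point N5, C7, C9 and N8 form a ring of four atoms, and O2 lies outside it. The product is a ketene: C7 has C9 and O2 as its only neighbours, each through a double bond. C9 now bears N8, and N8 bears the hydroxyl group and the dimethylamino nitrogen N5.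

One level throughout, B3LYP-D3(BJ)/def2-SVP, geometries and harmonic frequencies included; 298.15 K, an ideal gas at 1 atm; in this class one molecule passes through the saddle point; each barrier is taken from the minimum at the reactant end of the path. Zero-point energy, thermal enthalpy and entropy all change on the way up; the first two changes, and minus the temperature times the third, make the electronic barrier a free energy of activation. This step has an electronic barrier of 67.7 kcal/mol; in free energy it stands at 67.0 kcal/mol: a correction of -0.7 kcal/mol. In the 56 steps counted for this class the median correction is -1.5 kcal/mol, four in five from -2.5 kcal/mol to -0.6 kcal/mol; this step's correction lies inside that range. Taking 1.5 kcal/mol off the electronic barrier of each of these steps gave the one in free energy to within 1.0 kcal/mol in at least four cases in five: the margin to keep. Here: 67.7 kcal/mol less 1.5 kcal/mol leaves 66.2 kcal/mol, against 67.0 kcal/mol computed: 0.8 kcal/mol apart, inside the margin.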